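`CN(C)C(=O)[CH:4]=[N+:1]=[N-:8].CC(=O)[C:7]#[CH:2]`

Student: When someone quotes "the barrier" of this cycloaddition, which number do they mean?

Tutor: Look at the atoms before any number. Five of them close a ring at the transition state: C4, N1 and N8 from `CN(C)C(=O)[CH:4]=[N+:1]=[N-:8]`, and C7 and C2 from `CC(=O)[C:7]#[CH:2]`. C4 carries the dimethylamide group and N8 is the terminal nitrogen of the diazo unit. C7 carries the acetyl group and C2 is the alkyne end that bears hydrogen. C4-C7 forms and N8-C2 forms, and in the same step C7-C2 drops to a double bond and C4-N1 drops to a single bond. The result is the five-membered ring `CC(=O)C1=CN=N[C@@H]1C(=O)N(C)C`.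

One saddle point, then. How high does it lie, and how does the height depend on the kind of energy that is counted and on the method that evaluates it? A convention has to be fixed beforehand: unless something else is named, an energy here is an electronic energy at ωB97M-V/def2-TZVP on geometries from B3LYP-D3(BJ)/def2-SVP in the gas phase, and a barrier is counted from the separated molecules.

Under that convention the saddle point has a barrier in electronic energy above the separated molecules at ωB97M-V/def2-TZVP//B3LYP-D3(BJ)/def2-SVP in the gas phase that comes to 13.4 kcal/mol. This is the bare value, with nuclei held still.

Now walk through the kinds of energy. Zero-point energy is the vibrational energy that a molecule keeps even in its ground vibrational state. With it included, the computed result is a barrier in electronic energy with zero-point energy above the separated molecules at ωB97M-V/def2-TZVP//B3LYP-D3(BJ)/def2-SVP in the gas phase that comes to 14.8 kcal/mol. The next kind is enthalpy, and there the calculation gives a barrier in enthalpy above the separated molecules at ωB97M-V/def2-TZVP//B3LYP-D3(BJ)/def2-SVP in the gas phase that comes to 14.2 kcal/mol. Then comes the free energy, for which one finds a barrier in free energy (harmonic, 1 atm) above the separated molecules at ωB97M-V/def2-TZVP//B3LYP-D3(BJ)/def2-SVP in the gas phase that comes to 27.3 kcal/mol. The size of that correction can be stated on its own: going from electronic energy to free energy (harmonic, 1 atm) at B3LYP-D3(BJ)/def2-SVP in the gas phase raises the barrier, counted from the separated molecules, by 13.9 kcal/mol. What happens if the low modes are treated differently? The answer is a barrier in free energy (low modes after Grimme, 1 atm) above the separated molecules at ωB97M-V/def2-TZVP//B3LYP-D3(BJ)/def2-SVP in the gas phase that comes to 28.4 kcal/mol.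

Set the kinds of energy aside for a moment and keep the geometries fixed. What do other methods make of the same structures? Side by side, on the geometries optimised at B3LYP-D3(BJ)/def2-SVP, the saddle point's and those of the minima on both sides, the barrier in electronic energy above the separated molecules in the gas phase comes to 8.2 kcal/mol at B3LYP-D3(BJ)/def2-SVP, 16.6 kcal/mol at B3LYP/6-31G(d), 6.9 kcal/mol at B3LYP-D3(BJ)/6-31G(d), 11.0 kcal/mol at M06-2X/6-31G(d) and 13.4 kcal/mol at ωB97M-V/def2-TZVP. Against the geometry's own method, going from B3LYP-D3(BJ)/def2-SVP to B3LYP/6-31G(d)//B3LYP-D3(BJ)/def2-SVP, in electronic energy in the gas phase, raises the barrier, counted from the separated molecules, by 8.3 kcal/mol. With the same functional family and a different basis, going from B3LYP-D3(BJ)/def2-SVP to B3LYP-D3(BJ)/6-31G(d)//B3LYP-D3(BJ)/def2-SVP, in electronic energy in the gas phase, lowers the barrier, counted from the separated molecules, by 1.3 kcal/mol. For the remaining small-basis method, going from B3LYP-D3(BJ)/def2-SVP to M06-2X/6-31G(d)//B3LYP-D3(BJ)/def2-SVP, in electronic energy in the gas phase, raises the barrier, counted from the separated molecules, by 2.7 kcal/mol.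

One choice is still open, the standard state. Which value results when it is changed while the treatment of the low modes is kept? The calculation arrives at a barrier in free energy (low modes after Grimme, 1 M) above the separated molecules at ωB97M-V/def2-TZVP//B3LYP-D3(BJ)/def2-SVP in the gas phase that comes to 26.5 kcal/mol.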